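`C[S@:4]([CH2:6][C:3](C=O)=[CH2:2])=[O:7]>>C[S:4][O:7][CH2:2][C:3](C=O)=[CH2:6]`

`C[S@:4]([CH2:6][C:3](c1ccoc1)=[CH2:2])=[O:7]>>C[S:4][O:7][CH2:2][C:3](c1ccoc1)=[CH2:6]`

Read from left to right, both reactions drawn here are of one class: each is a [2,3]-sigmatropic rearrangement of an allylic sulfoxide or selenoxide (the Mislow-Evans type).

The reacting skeleton is common to the formyl member and the 3-furyl member. In each, the sulfur atom S4 carries a methyl group, the oxygen O7 and the methylene carbon C6; C6 is joined to C3, and C3 is double-bonded to the terminal methylene carbon C2. At the transition state C2, C3, C6, S4 and O7 form a ring of five atoms. In the same step, the new bond C2-O7 forms and C6-S4 breaks. C2-C3 drops to a single bond, C3-C6 rises to a double bond, and S4-O7 drops to a single bond. The one group that is changed stands on C3: a formyl group in the formyl member, a 3-furyl group in the 3-furyl member. C3 is an end of neither the bond that forms nor the bond that breaks; it stands next to C2, the carbon that takes up oxygen, and next to C6, the carbon that parts from sulfur. Each product is an allylic sulfenate ester: O7 links S4 to C2, and C6 is now the terminal methylene carbon, with the formyl group or the 3-furyl group still on C3.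

At 1.0 kcal/mol or less a gap counts as too close to call; either member's barrier starts from the reactant at its lowest located minimum; electronic energy and the level B3LYP-D3(BJ)/def2-SVP apply to every barrier here; each structure is the one optimised in the gas phase, with the solvent model added by a single-point calculation. In the gas phase one finds a barrier of 13.2 kcal/mol for the formyl member and of 14.7 kcal/mol for the 3-furyl member, a gap of 1.5 kcal/mol with the formyl member as the lower. In a conductor-like polarizable continuum model of acetonitrile the calculation gives 15.0 kcal/mol for the formyl member and 17.6 kcal/mol for the 3-furyl member; the formyl member's is the lower by 2.6 kcal/mol. The change from the gas phase to the conductor-like model of acetonitrile moves the formyl member's barrier by +1.8 kcal/mol and the 3-furyl member's by +2.9 kcal/mol; with its sign, as the 3-furyl member's barrier less the formyl member's, the gap reads +1.5 kcal/mol and then +2.6 kcal/mol: a move of 1.1 kcal/mol. Across 131 counted pairs of 119 reactions in this class, a gap moves by 0.4 kcal/mol in the median where a barrier moves by 2.6 kcal/mol (sizes alone), and by 1.3 kcal/mol or less in eight pairs of ten; of the 76 pairs whose gap is called in the gas phase, the order in the conductor-like model of acetonitrile is the same in 64, the reverse in none and too close to call in 12; this pair is among those counted. Where a further pair of the class comes in, the gap in the conductor-like model of acetonitrile is estimated as the gap in the gas phase, plus or minus 1.3 kcal/mol in eight cases of ten; a barrier by itself moves by 2.6 kcal/mol in the median, at least twice as far as a gap (0.4 kcal/mol); none of these numbers says how accurate the continuum model is. With 1.1 kcal/mol, the move of this pair's gap lies within the allowance of 1.3 kcal/mol; and the order stands: the lower barrier is the formyl member's in the gas phase and in the conductor-like model of acetonitrile.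

How often such an estimate holds was counted on some computed cases of the class; for further cases it may hold less often.

Oxidised sulfur needs a larger basis than def2-SVP. On the same geometries the more reliable ωB97M-V/def2-TZVP gives gas-phase barriers of 24.2 kcal/mol for the formyl member and 26.6 kcal/mol for the 3-furyl member.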